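Start with the bonds: which ones have to be made and which broken, and between which named atoms, in `[CH3:7][OH:3].Fc1cc(F)cc([N:9]=[CH2:1])c1>>[CH2:7]=[O:3].Fc1cc(F)cc([NH:9][CH3:1])c1`? The step drawn here, read from left to right, is an uncatalysed transfer of two hydrogens from an alcohol to an imine. You have two bonds to make, H7-C1 and H3-N9, and two to break, H7-C7 and O3-H3. Two other bonds change their order as drawn: C7-O3 rises to a double bond, and C1-N9 drops to a single bond.

What are the two molecules? On the left you have methanol. Its carbon, C7, carries three hydrogens, H7 among them, and its oxygen, O3, carries H3. The two hydrogens that leave therefore sit on neighbouring atoms of one molecule.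

Its partner is the imine. Look at C1: it is a bare methylene end, with two hydrogens and a double bond to N9. And N9? It carries no hydrogen, and its other bond goes to an aryl ring. That ring is a benzene ring of six carbons with two fluorine atoms on it. Each fluorine stands meta to the ring carbon that bears the nitrogen.

Where does each hydrogen land? H7 passes from C7 to C1, carbon to carbon, and H3 passes from O3 to N9, oxygen to nitrogen. The two receiving atoms are the two ends of C1-N9.

What is new on the right? C1 now bears three hydrogens as a methyl group on N9, and N9 bears the former H3, making a secondary amine. C7 bears two hydrogens and its double bond to O3, which makes formaldehyde.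

Counted from the separated molecules: electronic energies, gas phase, geometries from B3LYP-D3(BJ)/def2-SVP throughout. The barrier of this step: 21.7 kcal/mol at B3LYP/def2-SVP; 17.0 kcal/mol at B3LYP-D3(BJ)/def2-SVP; the move, -4.7 kcal/mol. The 50 steps of its class computed alike show -6.8 kcal/mol in the median for that change, eight of ten between -8.9 kcal/mol and -5.6 kcal/mol: this step lies over the upper end of that span. Add the class's median to a barrier at B3LYP/def2-SVP: in eight of ten or more of these steps the sum lay within 2.1 kcal/mol of the barrier at B3LYP-D3(BJ)/def2-SVP; on a next step of the class allow for as much. For this step too the sum came within the allowance: 14.9 kcal/mol, 2.1 kcal/mol from its barrier at B3LYP-D3(BJ)/def2-SVP; that allowance is the span's longer side: a step can lie beyond the nearer end of the span and within the allowance; taken as it is, the barrier at B3LYP/def2-SVP misses that at B3LYP-D3(BJ)/def2-SVP by 4.7 kcal/mol; this step is itself among the 50 steps counted. On the same geometries the more reliable ωB97M-V/def2-TZVP gives this step a barrier of 28.8 kcal/mol.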